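Student: When this nitrile oxide adds to methylcyclopropene, which way round does it go, and what tells the two orientations apart?

Let us begin with what the two paths share. The starting molecules are the same in both: the nitrile oxide `COc1ccc([C:7]#[N+:3][O-:4])cc1`, whose reacting atoms are C7, N3 and O4 in a row, and the cyclopropene `C[C:1]1=[CH:8]C1`, whose double bond joins C1 and C8. C1 carries the methyl group, and C8 carries a hydrogen. In either orientation two new bonds form, one from C7 to a ring carbon and one from O4 to the other ring carbon. The reacting atoms form a ring of five atoms at the transition state. In the product the newly closed ring is joined to the small carbon ring of the alkene along the edge that was the double bond.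

Now the fork. On the methyl-bearing carbon at carbon path, C7-C1 forms and O4-C8 forms, which gives `COc1ccc([C:7]2=[N:3][O:4][C@H:8]3C[C@@:1]23C)cc1`. On the methyl-bearing carbon at oxygen path the partners are exchanged: C7-C8 forms and O4-C1 forms, which gives `COc1ccc(C2=NO[C@@]3(C)C[C@@H]23)cc1`. The open questions are these. How long are the two new bonds at each saddle point? Where does the charge sit on the two alkene carbons? How high is each barrier, and how wide is the gap between them?

A word on the bookkeeping for what comes next: the charges are IAO charges and the bond orders are of Wiberg's kind, in the IAO basis, at B3LYP-D3(BJ)/def2-SVP.

Take the methyl-bearing carbon at carbon path. Its optimised saddle point has lengths of 2.30 Å for C7-C1 and 2.33 Å for O4-C8 at the transition state of the methyl-bearing carbon at carbon path. As for the progress of these two bonds, C7-C1 and O4-C8 are about equally far along at the transition state of the methyl-bearing carbon at carbon path. The alkene carbons carry -0.02 e on C1 at the transition state of the methyl-bearing carbon at carbon path and -0.12 e on C8.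

Turn to the methyl-bearing carbon at oxygen path. Here the saddle point shows lengths of 2.27 Å for C7-C8 and 2.44 Å for O4-C1 at the transition state of the methyl-bearing carbon at oxygen path. On the alkene carbons the calculation finds -0.20 e on C8 and 0.06 e on C1. Note that in each orientation the labels keep their meaning: C1 is always the carbon with the methyl group, whichever atom of the nitrile oxide it meets.

What about the nitrile oxide side? There, the two paths are about the same in the charge on C7 and the charge on O4, all at the transition state. And on the position of the saddle points along the way from reactants to product, the transition state is early in both paths.

With the geometries in hand we can ask about energies, and that needs a convention: barriers are counted from the separated molecules; unless something else is named they are given in electronic energy, in the gas phase, at ωB97M-V/def2-TZVP//B3LYP-D3(BJ)/def2-SVP.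

How high are the two barriers from that common zero? In the calculation, going from the methyl-bearing carbon at carbon path to the methyl-bearing carbon at oxygen path lowers the barrier in electronic energy above the separated molecules at ωB97M-V/def2-TZVP//B3LYP-D3(BJ)/def2-SVP in the gas phase by 2.0 kcal/mol, from 12.0 kcal/mol to 10.0 kcal/mol. That gives the answer to the opening question: the methyl-bearing carbon at oxygen path is favoured over the methyl-bearing carbon at carbon path, of the paths computed.

You may also ask where each path ends up. For the products, the reaction energy in electronic energy between the separate, relaxed molecules of the two sides at ωB97M-V/def2-TZVP//B3LYP-D3(BJ)/def2-SVP in the gas phase on the methyl-bearing carbon at oxygen path, -74.8 kcal/mol, is lower than that on the methyl-bearing carbon at carbon path, -71.8 kcal/mol.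

One last check is to look at the barriers at the level at which the geometries themselves were optimised, and you can set that pair of numbers beside the earlier pair yourself: the barrier in electronic energy above the separated molecules at B3LYP-D3(BJ)/def2-SVP in the gas phase on the methyl-bearing carbon at oxygen path, 6.0 kcal/mol, is lower than that on the methyl-bearing carbon at carbon path, 7.9 kcal/mol.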